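Which bonds have to be made and broken in `CC(C)(O[C:7](C)=[O:3])[CH:4]([OH:1])[CH3:5]>>CC(C)(O[C:7](C)([OH:3])[CH3:5])[CH:4]=[O:1]`, and how far does the barrier of this step depend on the calculation behind it?

Start with the labels: C7-C5 and O3-H1 have to be made, and C5-C4 and O1-H1 have to be broken. A carbon-carbon bond forms, a hydrogen-oxygen bond forms, a carbon-carbon bond breaks, a hydrogen-oxygen bond breaks, a carbon-oxygen single bond becomes a double bond and a carbon-oxygen double bond becomes a single bond: this pattern the step shares with the other members of its class, steps that start from one molecule, all from two public data sets, all recomputed alike. Membership goes by the changing bonds and by which of them share an atom, not by what else the molecule bears; the largest member has 10 non-hydrogen atoms.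

Now look at the molecule that carries these bonds. The reactant is an open-chain acetate ester. C7 is its carbonyl carbon: it bears a methyl group, the double bond to O3 and the ester oxygen. The ester oxygen leads to a carbon with two methyl groups, and that carbon is bonded to C4. C4 is a secondary alcohol carbon: it bears one hydrogen, the methyl carbon C5 and the hydroxyl oxygen O1, which holds H1.

Two things travel in this step. The methyl carbon C5 leaves C4 and binds to C7, and H1 leaves O1 and binds to O3. Meanwhile C4-O1 rises to a double bond and C7-O3 drops to a single bond. At the saddle point C7, O3, H1, O1, C4 and C5 form a ring of six atoms.

The product is an isomer of the reactant, and it is new at both ends of the chain: C7 is a hemiketal carbon with two methyl groups, a hydroxyl group and an ether oxygen, and C4 is an aldehyde carbon.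

Electronic energies in the gas phase, barriers from the minimum at the reactant end of the path; both levels on geometries from B3LYP-D3(BJ)/def2-SVP. The barrier of this step: 75.5 kcal/mol at B3LYP-D3(BJ)/def2-SVP; 80.2 kcal/mol at ωB97M-V/def2-TZVP; the move, +4.7 kcal/mol. For that change the class's median is +4.3 kcal/mol over 178 steps computed alike; eight of ten lie between +1.9 kcal/mol and +7.0 kcal/mol; this step lies inside that span. The barrier at ωB97M-V/def2-TZVP of a next step computed alike is estimated by its barrier at B3LYP-D3(BJ)/def2-SVP with the class's median added, give or take 2.7 kcal/mol: the sum lay that near in eight of ten or more of the steps counted. Taken as it is, this step's barrier at B3LYP-D3(BJ)/def2-SVP misses the one at ωB97M-V/def2-TZVP by 4.7 kcal/mol; adding the median gives 79.8 kcal/mol and leaves 0.4 kcal/mol: within the allowance. This step is one of the 178 steps counted.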